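Notes to self on one fork: a nitrone meets an ethoxy alkyne, and the alkyne can go on two ways round. Start with the drawings. One molecule is `C=C/[CH:8]=[N+:3](/C)[O-:5]`. Its C8 carries a vinyl group and one hydrogen and is double-bonded to N3; N3 carries a methyl group and a formal plus charge, and O5 on N3 carries a formal minus charge. The other molecule is `CCO[C:7]#[CH:6]`. Its triple bond joins C6, which carries a hydrogen, to C7, which carries the ethoxy group.

Both paths join the two ends of the nitrone unit, C8 and O5, to the two alkyne carbons, and the reacting atoms form a ring of five atoms at the transition state. The fork is which alkyne carbon goes where. On the path named substituted carbon at oxygen, C8-C6 and O5-C7 form. As drawn: `C=C/[CH:8]=[N+:3](/C)[O-:5].CCO[C:7]#[CH:6]>>C=C[C@@H:8]1[N:3](C)[O:5][C:7](OCC)=[CH:6]1`. The ethoxy-bearing carbon ends up bonded to O5 in `C=C[C@H:8]1[CH:6]=[C:7](OCC)[O:5][N:3]1C`. That carbon now carries two oxygens. On the path named substituted carbon at carbon, C8-C7 and O5-C6 form. As drawn: `C=C/[CH:8]=[N+:3](/C)[O-:5].CCO[C:7]#[CH:6]>>C=C[C@H:8]1[N:3](C)[O:5][CH:6]=[C:7]1OCC`. Here the ethoxy-bearing carbon ends up bonded to C8 in `C=C[C@@H:8]1[C:7](OCC)=[CH:6][O:5][N:3]1C`, and the hydrogen-bearing C6 sits on O5. On both paths C8-N3 drops to a single bond and the triple bond drops to a double bond.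

The forecaster reasoned that the nitrone would act mostly as the acceptor and the alkyne mostly as the donor. It reasoned that the ethoxy group would push electron density toward C6 and would leave C7 able to carry positive charge. The forecaster judged that C8 would be the electrophilic end of the nitrone and that O5 would be the nucleophilic end. It argued that the natural match would be C8 with C6 and O5 with C7. The forecaster expected that positive charge building on the still unbonded alkyne carbon would sit on C7 next to the ethoxy oxygen. It thought that the rival path would send C8 onto the electron-poor end and would leave that charge on C6 with nothing to stabilize it. The forecaster expected that the substituted carbon at oxygen path would have the lower barrier, and it guessed a size for the gap.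

The level is ωB97M-V/def2-TZVP//B3LYP-D3(BJ)/def2-SVP in the gas phase and the energies are given in electronic energy, unless something else is named; a barrier is counted from the separated molecules. The blind forecast that the substituted carbon at oxygen path would have the lower barrier holds: the barrier in electronic energy above the separated molecules at ωB97M-V/def2-TZVP//B3LYP-D3(BJ)/def2-SVP in the gas phase on the substituted carbon at oxygen path, 12.8 kcal/mol, is lower than that on the substituted carbon at carbon path, 15.3 kcal/mol. On the size of the gap, the blind forecast of 4.0 kcal/mol for the gap by which the substituted carbon at oxygen path would lie below the other, both barriers taken in electronic energy above the separated molecules at ωB97M-V/def2-TZVP//B3LYP-D3(BJ)/def2-SVP in the gas phase, came out 1.5 kcal/mol too large, which counts as a hit.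

The substituted carbon at oxygen path is favoured over the substituted carbon at carbon path, of the paths computed. For the gap itself, the barrier in electronic energy above the separated molecules at ωB97M-V/def2-TZVP//B3LYP-D3(BJ)/def2-SVP in the gas phase of the substituted carbon at carbon path lies 2.5 kcal/mol above that of the substituted carbon at oxygen path.

What do the two saddle points look like? By bond order is meant the Wiberg bond order in the IAO basis, at B3LYP-D3(BJ)/def2-SVP. The saddle point of the substituted carbon at oxygen path has C8-C6 at 2.19 Å and O5-C7 at 2.18 Å at the transition state of the substituted carbon at oxygen path. On average the two forming bonds stand at 30% of their change in bond order, and the same saddle point comes with a synchronicity of 0.89 at the transition state of the substituted carbon at oxygen path. Turning to the substituted carbon at carbon path, its saddle point has C8-C7 at 2.16 Å and O5-C6 at 2.11 Å at the transition state of the substituted carbon at carbon path. On average the two forming bonds stand at 33% of their change in bond order, and this saddle point comes with a synchronicity of 0.98 at the transition state of the substituted carbon at carbon path. C8-C7 and O5-C6 are about equally far along at the transition state of the substituted carbon at carbon path.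

Now the two side by side, one question at a time. Where on the path do the saddle points sit? The transition state is early in both paths. How much of the bond change has each made? The mean share of their change in bond order that the two forming bonds have made at the transition state of the substituted carbon at oxygen path, 30%, and that at the transition state of the substituted carbon at carbon path, 33%, are about the same. And how evenly do the two forming bonds move on each path? The synchronicity at the transition state of the substituted carbon at carbon path, 0.98, is larger than that at the transition state of the substituted carbon at oxygen path, 0.89.

Then the products. The reaction energy in electronic energy between the separate, relaxed molecules of the two sides at ωB97M-V/def2-TZVP//B3LYP-D3(BJ)/def2-SVP in the gas phase on the substituted carbon at carbon path, -49.2 kcal/mol, is higher than that on the substituted carbon at oxygen path, -56.9 kcal/mol. As a last check on the barriers, the barrier in electronic energy above the separated molecules at B3LYP-D3(BJ)/def2-SVP in the gas phase on the substituted carbon at carbon path, 11.5 kcal/mol, is higher than that on the substituted carbon at oxygen path, 8.4 kcal/mol.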